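Note to self, start from the drawing and what is attached to the reacting atoms: `CC(C)(C)/[CH:1]=[CH:3]/[CH2:8][O:4][C:6](C(Cl)(Cl)Cl)=[NH:5]>>CC(C)(C)[C@H:1]([CH:3]=[CH2:8])[NH:5][C:6](C(Cl)(Cl)Cl)=[O:4]`. The step drawn here, read from left to right, is a [3,3]-sigmatropic rearrangement of an allylic imidate to an amide (the Overman type). On the left, C1 carries a tert-butyl group and one hydrogen, and a double bond joins it to C3, which has one hydrogen of its own. The tert-butyl group and C8 are drawn trans across that double bond. C8 is a methylene carbon linking C3 to O4. O4 is bonded to C6, and C6 carries a trichloromethyl group and a double bond to N5, which has one hydrogen. The reactant as drawn has no ring and no stereocentre. The carbons of the tert-butyl group and the whole trichloromethyl group keep all their bonds.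

Now the bonds. The open chain C1, C3, C8, O4, C6, N5 holds all six reacting atoms. N5-C1 forms and O4-C8 breaks. C6-O4 rises to a double bond and N5-C6 drops to a single bond. On the carbon side, C8-C3 rises to a double bond and C3-C1 drops to a single bond. In the calculation, the transition state has these six atoms in a ring, a chair.

New in the product are a vinyl group on C1, made up of C3 and C8, and a carbonyl group at C6, with N5 now bonded to C1. C1 now bears four different groups: the tert-butyl group, N5, C3 and its hydrogen. It is drawn as a stereocentre with a defined configuration.

Barriers from the reactant at its lowest located minimum, in electronic energy, in the gas phase, on geometries optimised at B3LYP-D3(BJ)/def2-SVP. -2.2 kcal/mol: by so much this step's barrier moves from M06-2X/def2-TZVP, 35.7 kcal/mol, to ωB97M-V/def2-TZVP, 33.5 kcal/mol. Among the 85 steps of its class computed alike the median move is -2.1 kcal/mol; between -3.0 kcal/mol and -1.4 kcal/mol lie eight of ten: this step lies inside that span. In eight of ten or more of these steps the class's median, added to the barrier at M06-2X/def2-TZVP, gave the barrier at ωB97M-V/def2-TZVP to within 0.9 kcal/mol: on a next step of the class computed alike allow for that much. Held against this step: the sum, 33.6 kcal/mol, lies 0.1 kcal/mol from the barrier at ωB97M-V/def2-TZVP, 33.5 kcal/mol: inside the allowance.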